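`[H]/N=[CH:1]\[C:6](=[O:3])/[CH:9]=N/[H]`

The question is which bonds change in this step, what barrier it has, and what that barrier says for a next step of its class. Next to the carbonyl carbon C6 stand two imine groups, and each of their carbons, C1 and C9, bears one hydrogen and a nitrogen that carries a hydrogen of its own: `[H]/N=[CH:1]\[C:6](=[O:3])/[CH:9]=N/[H]>>[O+:3]#[C-:6].[H]/N=[CH:1]\[CH:9]=N\[H]`. Sorted by what happens to the bonds, this step stands with steps that start from one molecule, from two public data sets, recomputed alike, in which likewise a carbon-carbon bond forms, two carbon-carbon bonds break and a carbon-oxygen double bond becomes a triple bond. Membership goes by the changing bonds and by which of them share an atom, not by what else the molecule bears; the largest member has 10 non-hydrogen atoms. The reactant is one open-chain ketone with six non-hydrogen atoms, no ring and no formal charge. C6 holds O3 by a double bond, has C1 and C9 as its other two neighbours, and carries no hydrogen. C6-C1 breaks and C6-C9 breaks, and C9-C1 forms in the same step. C6 departs with O3 as carbon monoxide, and C6-O3 rises to a triple bond; in that product O3 bears a formal positive charge and C6 a formal negative charge. The other product is an open chain of four non-hydrogen atoms, nitrogen, C1, C9, nitrogen, and its new bond is C9-C1; C1 and C9 now bear each other in place of C6. At the saddle point three of the four labelled atoms form a ring, and the remaining labelled atom lies outside it. Geometries from B3LYP-D3(BJ)/def2-SVP; on them electronic energies in the gas phase, barriers from the minimum at the reactant end of the path. +0.1 kcal/mol: by so much this step's barrier moves from B3LYP/def2-SVP, 77.5 kcal/mol, to B3LYP-D3(BJ)/def2-SVP, 77.6 kcal/mol. For that change the class's median is -0.8 kcal/mol over 37 steps computed alike; eight of ten lie between -1.5 kcal/mol and 0.0 kcal/mol; this step lies over the upper end of that span. Take the barrier at B3LYP/def2-SVP of a next step computed alike and add the median of its class; the barrier at B3LYP-D3(BJ)/def2-SVP should lie within 0.8 kcal/mol of that: in the class itself that held for eight of ten or more of the steps. This step's own barriers, 77.5 kcal/mol at B3LYP/def2-SVP and 77.6 kcal/mol at B3LYP-D3(BJ)/def2-SVP, differ by 0.1 kcal/mol; adding the median gives 76.7 kcal/mol and leaves 0.9 kcal/mol: outside the allowance; on this step the median added makes the miss larger, not smaller. This step is one of the 37 steps counted.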